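`C[C:10]1=[CH:4][C@H:2]2[C:7](=O)[O:8][C@@H:1]1[CH:6]=[C:5]2C1CC1`

The question: with C2-C7 and C1-O8 to be broken in `C[C:10]1=[CH:4][C@H:2]2[C:7](=O)[O:8][C@@H:1]1[CH:6]=[C:5]2C1CC1>>C[c:10]1[cH:4][cH:2][c:5](C2CC2)[cH:6][cH:1]1.O=[C:7]=[O:8]`, what happens at the labelled atoms, and how high is the barrier of the step? The step drawn here, read from left to right, is a retro-Diels-Alder loss of carbon dioxide from the bicyclic adduct of a 2-pyrone and an alkyne.

Two bonds break and none forms. The reactant `C[C:10]1=[CH:4][C@H:2]2[C:7](=O)[O:8][C@@H:1]1[CH:6]=[C:5]2C1CC1` has the bridgeheads C1 and C2, each bearing one hydrogen. Three bridges of two atoms join them: C10 and C4, double-bonded to each other; C6 and C5, also double-bonded to each other; and O8 and C7, the ester link of the lactone, with a carbonyl oxygen on C7. C10 carries the methyl group and C5 the cyclopropyl group. Cleaving C2-C7 and C1-O8 releases C7 with both its oxygens as `O=[C:7]=[O:8]`, in which O8-C7 rises to a double bond. The six remaining ring carbons make up the new benzene ring of `C[c:10]1[cH:4][cH:2][c:5](C2CC2)[cH:6][cH:1]1`, where C1 and C2 each bear one hydrogen and two ring neighbours. In that ring, C2-C4, C2-C5, C10-C1 and C1-C6 gain double-bond character.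

On geometries from B3LYP-D3(BJ)/def2-SVP throughout: electronic energies in the gas phase, with barriers from the reactant at its lowest located minimum. This step's barrier reads 18.9 kcal/mol at M06-2X/def2-TZVP and 18.3 kcal/mol at ωB97M-V/def2-TZVP, a move by -0.6 kcal/mol. Among the 357 steps of its class computed alike the median move is -0.4 kcal/mol; between -0.7 kcal/mol and -0.1 kcal/mol lie eight of ten: this step lies inside that span. The barrier at ωB97M-V/def2-TZVP of a next step computed alike is estimated by its barrier at M06-2X/def2-TZVP with the class's median added, give or take 0.3 kcal/mol: in the class itself that held for eight of ten or more of the steps. If nothing is added, this step's barrier at M06-2X/def2-TZVP is 0.6 kcal/mol off the one at ωB97M-V/def2-TZVP; the class's median added gives a sum of 18.5 kcal/mol, 0.2 kcal/mol away: within the allowance. This step belongs to the 357 steps counted.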